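The forecaster reasoned that the cyano group in this reactant would give its alkene only a mild inductive pull. Before that thought can mean anything, the step itself has to be known, and the drawing supplies it: `N#CC[C:4](CCC/[CH:2]=[CH:1]/[CH:5]=[CH2:3])=[CH2:8]>>N#CC[C@:4]12CCC[C@H:2]1[CH:1]=[CH:5][CH2:3][CH2:8]2`. The step drawn here, read from left to right, is an intramolecular Diels-Alder reaction.

Which atoms take part? At one end of the chain stands the four-carbon unit C2, C1, C5, C3, and at the other stands the alkene of C4 and C8. Three methylene groups link C2 to C4. C4 also bears the cyanomethyl group, which places the cyano group one methylene away from C4. C3-C8 forms and C2-C4 forms, so two new bonds are needed. The C2-C4 bond closes a five-membered ring through the three methylene groups, and the C3-C8 bond closes a six-membered ring. C5-C1 rises to a double bond, while C1-C2, C3-C5 and C8-C4 each drop to a single bond. C4 becomes a quaternary carbon.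

How hard should that climb be? The forecaster expected no strong electronic match between the two reacting units. The barrier should then be that of an essentially neutral thermal reaction. The forecaster reasoned that the tether would lower it somewhat. It reasoned too that the short linker and the new quaternary centre would raise it again.

And the two new bonds? The forecaster reasoned that bonding at the quaternary centre would trail, and that the tether would draw C2 toward C4 only loosely. The bond between the two methylene ends, C3-C8, should form more readily and should be the shorter one, with C2-C4 the longer. With both bonds partly formed and the pi system partly reorganised, the transition state should look like neither end of the path and should stand central.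

Each of these claims needs its number, and an energy needs its convention: what follows is electronic energy at ωB97M-V/def2-TZVP on geometries from B3LYP-D3(BJ)/def2-SVP in the gas phase, with each barrier counted from the minimum at the reactant end of the path, wherever nothing else is named. Which way does the step lie? The calculation places it at a -41.8 kcal/mol reaction energy at ωB97M-V/def2-TZVP//B3LYP-D3(BJ)/def2-SVP in the gas phase, in electronic energy, between the minima at the two ends of the path. How high is the climb on the way there? One set of structures, the saddle point and the minima on both sides as optimised at B3LYP-D3(BJ)/def2-SVP, gives a barrier in electronic energy above the minimum at the reactant end of the path in the gas phase of 20.7 kcal/mol at B3LYP-D3(BJ)/def2-SVP, 22.8 kcal/mol at M06-2X/6-31G(d), 19.6 kcal/mol at PBE0-D3(BJ)/def2-TZVP, 26.4 kcal/mol at ωB97X-D/6-311+G(d,p) and 25.8 kcal/mol at ωB97M-V/def2-TZVP. The blind forecast of 28.0 kcal/mol for the barrier in electronic energy above the minimum at the reactant end of the path at ωB97M-V/def2-TZVP//B3LYP-D3(BJ)/def2-SVP in the gas phase proved 2.2 kcal/mol too high.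

Does the path stop anywhere on the way? The path has a single stage. The two rings meet at C2-C4, and at the saddle point their fusion is cis.

What yardstick serves for the new bonds? The optimised product has a C3-C8 distance of 1.53 Å at the product end of the path and a C2-C4 distance of 1.56 Å. The saddle point then has a C3-C8 distance of 2.16 Å at the transition state; the forecast of 2.15 Å for C3-C8 proved 0.01 Å too short, which counts as a hit. The other new bond comes in with a C2-C4 distance of 2.36 Å. On this bond, the forecast of 2.40 Å for C2-C4 proved 0.04 Å too long, which counts as a hit.

How much bonding is present at the saddle point? For that question, by bond order is meant the Wiberg bond order in the IAO basis, by charge the IAO charge, at B3LYP-D3(BJ)/def2-SVP. The saddle point carries C3-C8 with a bond order of 0.41 at the transition state and C2-C4 with a bond order of 0.29. Inside the four-carbon unit it carries C1-C2 with a bond order of 1.52, C5-C1 with a bond order of 1.38 and C3-C5 with a bond order of 1.48. The alkene stands as C8-C4 with a bond order of 1.50.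

How far have the new bonds come from where they began? C3-C8 has made 41% of its change in bond order, and C2-C4 has made 30% of its change in bond order. On average the two forming bonds stand at 36% of their change in bond order. As for the look of the transition state, the blind forecast that the transition state would be central does not hold: this is an early transition state.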